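`CCC[C@:7]12[CH:1]=[CH:2][C@H:3]([CH2:6][CH2:11]1)[C:9](C#N)=[C:10]2C#N`

The drawing puts a propyl group on C7, a hydrogen on C3, and a cyano group on each of their neighbours C10 and C9: `CCC[C@:7]12[CH:1]=[CH:2][C@H:3]([CH2:6][CH2:11]1)[C:9](C#N)=[C:10]2C#N>>CCC[c:7]1[cH:1][cH:2][cH:3][c:9](C#N)[c:10]1C#N.[CH2:6]=[CH2:11]`. The step drawn here, read from left to right, is a retro-Diels-Alder loss of an alkene from a bicyclooctadiene to an arene.

What is the molecule on the left? `CCC[C@:7]12[CH:1]=[CH:2][C@H:3]([CH2:6][CH2:11]1)[C:9](C#N)=[C:10]2C#N` is a bicyclic compound with C7 and C3 as its bridgeheads. Three bridges of two carbons each join them. C1 and C2 form one, with a double bond between them and C1 attached to C7. C10 and C9 form another, also with a double bond, and C10 is attached to C7. The methylene carbons C11 and C6 form the third, with a single bond between them and C11 attached to C7.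

What stands on the right? Two molecules do. `CCC[c:7]1[cH:1][cH:2][cH:3][c:9](C#N)[c:10]1C#N` is a benzene ring built from C7, C1, C2, C3, C9 and C10, with the propyl group and the two cyano groups on three adjacent ring atoms and hydrogens on the other three. `[CH2:6]=[CH2:11]` is ethene, made of C6 and C11.

Which bonds are gone? C7-C11 and C3-C6 break, and each of them joined a bridgehead to the saturated bridge.

What is new on the product side? No bond joins two atoms that stood apart in the reactant. C6-C11 rises to a double bond. C7-C1, C7-C10, C2-C3 and C3-C9, drawn single on the left, gain double-bond character as bonds of the benzene ring. C1-C2 and C9-C10, drawn double on the left, become bonds of that ring too.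

One set of geometries, optimised at B3LYP-D3(BJ)/def2-SVP, serves both levels; each reaction energy is taken between the separate, relaxed molecules of the two sides; the energies are electronic, in the gas phase. From B3LYP-D3(BJ)/def2-SVP to ωB97M-V/def2-TZVP this step's reaction energy goes from 0.4 kcal/mol to 3.9 kcal/mol, a shift of +3.5 kcal/mol. Within the class, over 149 counted steps, the median shift is +3.6 kcal/mol, with eight of ten between +2.4 kcal/mol and +5.3 kcal/mol; among those counted, this step lies inside that span. On a further step of the class, add 3.6 kcal/mol to the value at B3LYP-D3(BJ)/def2-SVP, and the result estimates its reaction energy at ωB97M-V/def2-TZVP, with a margin of 1.7 kcal/mol, as far as that span reaches from the median; it is the shift's spread that the margin measures: how near either level comes to the true value is another matter. Applied to this step, the rule turns 0.4 kcal/mol into 4.0 kcal/mol (plus 3.6 kcal/mol); the value computed at ωB97M-V/def2-TZVP is 3.9 kcal/mol; the difference, 0.1 kcal/mol, is inside the margin.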